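The bond that reacts here joins a carbonyl carbon to a methylene carbon on a ring nitrogen, and the molecule that meets it is ethene: `O=[C:1]1CN[CH2:7]1.[CH2:6]=[CH2:9]>>O=[C:1]1CN[CH2:7][CH2:6][CH2:9]1`. The class of this step gathers steps that start from two molecules, drawn from a public data set and recomputed at one level, in each of which, as here, two carbon-carbon bonds form, a carbon-carbon bond breaks and a carbon-carbon double bond becomes a single bond. For the class it counts which bonds change and which of them share an atom, nothing else in the molecules; no member has more than 10 non-hydrogen atoms. The ketone `O=[C:1]1CN[CH2:7]1` has four ring atoms: C1, which carries the carbonyl oxygen; the methylene C7; the ring nitrogen with its one hydrogen; and a second methylene, joined to C1. C7-C1 is the ring bond between the carbonyl carbon and the methylene on nitrogen. The other molecule, `[CH2:6]=[CH2:9]`, has two carbons, C6 and C9, joined by a double bond and bearing only hydrogens. C7-C6 forms between the methylene on nitrogen and one ethene carbon, C9-C1 forms between the carbonyl carbon and the other ethene carbon, C7-C1 breaks, and C9-C6 drops to a single bond. At the saddle point C1, C7, C6 and C9 make up a ring of four atoms. The product `O=[C:1]1[CH2:9][CH2:6][CH2:7]NC1` has a six-membered ring with the two former ethene carbons as its new members; C7 now bears the nitrogen and C6, and C1 bears the oxygen, C9 and the methylene. In this class two molecules meet at the saddle point; level, geometries and harmonic frequencies: B3LYP-D3(BJ)/def2-SVP, gas phase; both barriers count from the separated molecules. Vibrations keep half a quantum each even at absolute zero: the zero-point energy; its change on the way to the saddle point goes into the barrier. +1.6 kcal/mol: that is the correction of this step, whose barrier is 52.9 kcal/mol in electronic energy and 54.5 kcal/mol with zero-point energy. Among 186 steps of this class the correction runs from +0.1 kcal/mol to +1.5 kcal/mol in four cases of five, with +0.9 kcal/mol as its median; the step told here lies over that range. To estimate a further step of this class, add 0.9 kcal/mol to its electronic barrier and expect to be within 0.8 kcal/mol, as for at least four in five counted steps. Tried on this step: 52.9 kcal/mol and 0.9 kcal/mol add up to 53.8 kcal/mol; the calculation gives 54.5 kcal/mol: 0.7 kcal/mol off, inside the margin; the margin is the greater distance from the median to an end of the range, so a step past the end nearer the median may still fall inside it.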